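`C/[N:9]=[N+:4](\C)[N-:2]C(=O)C(F)(F)F.C=CC[CH:7]=[CH2:8]>>C=CC[C@H:7]1[N:2](C(=O)C(F)(F)F)[N:4](C)[N:9](C)[CH2:8]1`

`CC(=O)[N-:2]/[N+:4](C)=[N:9]/C.C=CC[CH:7]=[CH2:8]>>C=CC[C@@H:7]1[N:2](C(C)=O)[N:4](C)[N:9](C)[CH2:8]1`

The two reactions shown share their class: either one, taken from left to right as drawn, is a 1,3-dipolar cycloaddition of an azimine to an alkene.

The one change between the two structures is the group on N2: a trifluoroacetyl group in the trifluoroacetyl member, an acetyl group in the acetyl member. On the left-hand side of each reaction stand two molecules. One is an azimine, a chain of the three nitrogen atoms N9, N4 and N2, with a methyl group on N9, a methyl group on N4, a formal positive charge on N4 and a formal negative charge on N2. The other is pentadiene, with C7 and C8 as the atoms of one of its two double bonds. On the right-hand side stands one molecule, a five-membered ring that runs N2, N4, N9, C8, C7 and carries an allyl group on C7. In both members N9-C8 forms and N2-C7 forms, and these two new bonds close the ring. N9-N4 drops to a single bond, C8-C7 drops to a single bond, and the formal charges on N4 and N2 are gone. On both sides the changed group is bonded through its carbonyl carbon directly to N2, an atom whose bonds change; on the right-hand side N2 is a ring atom next to C7. The fluorine atoms of the trifluoroacetyl member and the corresponding hydrogen atoms of the acetyl member stand on the carbon two bonds from N2.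

Reaction energies are ranked with their signs, the more negative being the lower, and not ranked at 1.0 kcal/mol or less apart; the structures of reactants and products were optimised once, at B3LYP-D3(BJ)/def2-SVP, and both levels use them; right-hand side less left-hand side, taken between the separate, relaxed molecules of the two sides: that is either member's reaction energy; neither the kind of energy nor the medium changes: each number is an electronic reaction energy in the gas phase.

Taken at B3LYP-D3(BJ)/def2-SVP, the reaction energy is -44.1 kcal/mol in the trifluoroacetyl member's case and -52.1 kcal/mol in the acetyl member's: a difference of 8.0 kcal/mol, and the acetyl member lies lower.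

At ωB97M-V/def2-TZVP the trifluoroacetyl member shows a reaction energy of -45.1 kcal/mol, the acetyl member one of -53.4 kcal/mol; the acetyl member's reaction energy is the lower of the two, by 8.3 kcal/mol.

The difference, the acetyl member's reaction energy less the trifluoroacetyl member's, is what a formal exchange would cost or give: the acetyl member's reaction forwards together with the trifluoroacetyl member's backwards.

Putting ωB97M-V/def2-TZVP in place of B3LYP-D3(BJ)/def2-SVP shifts the trifluoroacetyl member's reaction energy by -1.0 kcal/mol and the acetyl member's by -1.3 kcal/mol: the difference goes from -8.0 kcal/mol to -8.3 kcal/mol, a change of 0.3 kcal/mol.

For this class the count runs over 300 pairs, which draw on 222 reactions: one reaction energy shifts by 1.4 kcal/mol and a pair's difference by 0.8 kcal/mol (median sizes); in eight pairs out of ten the difference changes by 1.4 kcal/mol at most; ranking is possible at B3LYP-D3(BJ)/def2-SVP for 235 pairs: at ωB97M-V/def2-TZVP the ranking comes out the same in 214, opposite in none, too close to call in 21; this pair is one of the pairs counted for the class.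

For a pair of the class that was not counted, no correction is applied: the difference at B3LYP-D3(BJ)/def2-SVP is taken over at ωB97M-V/def2-TZVP, and eight times out of ten that misses by 1.4 kcal/mol or less; the ranking is kept in 214 of 235 ranked pairs; one reaction energy alone shifts by 1.4 kcal/mol in the median, more than the 0.8 kcal/mol of a difference but short of double; agreement between the two settings is counted; the accuracy of either level is a separate matter.

For this pair the rule is off by 0.3 kcal/mol, a miss within the 1.4 kcal/mol that covers eight pairs in ten; the acetyl member stays the lower member, at B3LYP-D3(BJ)/def2-SVP and at ωB97M-V/def2-TZVP.

How often such an estimate holds was counted on some computed cases of the class; for further cases it may hold less often.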